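Look at the step: `[Au+:6]<-1(<-[P:4](c2c(cccc2)-c2ccccc2)(C(C)(C)C)C(C)(C)C)<-[C:2](#[C:5]1c1c(c(ccc1)[O:1]CCOc1ccc(-n2cccc2)cc1)[NH2:3])C>>[Au:6]([C:5]1c2c(c(ccc2)[O:1]CCOc2ccc(cc2)-n2cccc2)[NH2+:3][C:2]=1C)<-[P:4](C(C)(C)C)(c1c(-c2ccccc2)cccc1)C(C)(C)C`. The step is the attack of an ortho heteroatom on an aryl alkyne bound to gold. Start at the pyrrole ring, whose nitrogen is bonded to a benzene ring; an oxygen on that ring leads through an ethylene bridge to O1. O1 sits on a second benzene ring, where the neighbouring carbon bears the amino group N3 with H3, and the next carbon bears C5. C5 is triple-bonded to C2, which carries a methyl group. What sits on the metal? At the start Au6 carries a biphenylyl di-tert-butylphosphine. The alkyne sits on Au6 as well, held side-on through C2 and C5. The neural network potential OrbMol v2 produced both geometries and energies. The whole is a cation with one charge, treated without a counterion. As drawn, C2-N3 forms, and Au6-C2 breaks.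

The forecaster was given the drawing, the kind of step, the method and a note on the starting form, and no number. The forecaster took the electron-rich, heavily shielded phosphine to slide Au6 toward C5 and to support the vinyl gold unit, leaving C2 open to attack with help from its methyl group. It judged N3 a nucleophile of middling strength, its lone pair partly shared with the ring, and it let O1 take a weak hydrogen bond from H3, a help that grew as N3 turned positive. The long tether, it reasoned, could fold back and ease the cation while leaving the bond change alone. The main cost it placed in geometry, in bending the alkyne and bringing N3 to C2 within a tight ring, and it settled on a fair barrier. For the end it weighed the indole skeleton and the strong bond from gold to C5 against a localised ammonium charge and the lost lone pair, and it looked for a fair release of energy. At the saddle point it pictured the new bond well advanced and Au6-C2 stretched part of the way.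

What happens at the carbon leaving the metal? Au6-C2 passes from 2.28 Å through 2.75 Å at the top of the barrier to 3.07 Å. The forecast of 2.62 Å for Au6-C2 in the transition structure came out 0.13 Å too short. And the forming bond? At the top of the barrier C2-N3 is 2.27 Å, in the final form 1.51 Å. The forecast of 2.02 Å for C2-N3 in the transition state ended up 0.25 Å too short. What becomes of the carbon that stays on gold? At the top of the barrier Au6-C5 comes to 2.10 Å; it is 2.26 Å in the starting form and 2.06 Å in the final form. C5-C2 runs from 1.23 Å in the starting form to 1.26 Å at the top of the barrier and to 1.33 Å in the final form. The angle Au6-C5-C2 is 75° in the starting form, 107° at the top of the barrier and 128° in the final form. Au6-P4 is 2.32 Å in the starting form, 2.32 Å at the top of the barrier and 2.33 Å in the final form, and the angle P4-Au6-C5 runs from 175° at the top of the barrier to 177° in the final form. And H3? The contact H3···O1 comes to 2.5 Å at the top of the barrier, against 2.2 Å in the starting form and 2.8 Å in the final form. The contact lengthens, so by this measure the guess of growing help from the hydrogen bond did not hold.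

OrbMol v2 was fitted to ωB97M-V/def2-TZVPD, and a small network taught at that level on similar steps corrected its electronic energies. Zero-point energy is left out of the electronic energies. Gas-phase electronic energy is meant, counted from the starting minimum, unless said otherwise. This step has a barrier of 14.2 kcal/mol in electronic energy. The barrier is that of one starting conformer. For the barrier in electronic energy the forecast stood at 11.0 kcal/mol, 3.2 kcal/mol too low. The end lies 7.4 kcal/mol below the start in electronic energy. The guess for the end minus the start in electronic energy, -9.0 kcal/mol, was 1.6 kcal/mol too low. From the end you face a return barrier of 21.6 kcal/mol in electronic energy. The thermal terms come from the uncorrected potential. You then read a free energy barrier of 14.1 kcal/mol at 298 K and one atmosphere (low modes after Grimme), and in free energy at 298 K, end minus start is -4.6 kcal/mol.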